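Look at what stands on the atoms that are about to react, in the reaction `COc1ccc([C:6]#[N+:4][CH2-:9])cc1.CS[C:5]#[CH:3]>>COc1ccc([C:6]2=[N:4][CH2:9][C:5](SC)=[CH:3]2)cc1`. Take the left-hand molecule. C6 carries a methoxyphenyl ring, with the methoxy group para to C6, and it is triple-bonded to N4. N4 bears a formal plus charge and is joined to C9, a methylene carbon with a formal minus charge. So you have a chain of three heavy atoms, C6, N4 and C9, with the aryl ring on one end and two hydrogens on the other. Now the alkyne. C5 carries a methylthio group through its sulfur, and C3 carries a hydrogen.

What can these two molecules do with each other? Count the atoms: three from the chain and two from the alkyne make a ring of five. Which end goes where? Read it off the product: C3 is bonded to C6, and C5 is bonded to C9. So the carbon bearing sulfur ends up beside the methylene carbon, and the carbon bearing hydrogen ends up beside the carbon bearing the aryl ring. Two bonds form, C6-C3 and C9-C5. What else do you see in the ring as drawn? C6 is double-bonded to N4, C9 is a ring methylene between N4 and C5, and C3-C5 drops to a double bond. Both formal charges are gone, and the product is a neutral five-membered ring with one nitrogen and two double bonds.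

How high is the pass between these structures?

Each number in a solvent rests on single points at the gas-phase geometries, in electronic energy at B3LYP-D3(BJ)/def2-SVP, and is set against the gas phase; the barrier is counted from the complex of the two partners; up to 0.5 kcal/mol counts as about the same.

For this step the calculation finds a barrier of 5.7 kcal/mol in the gas phase.

The conductor-like model raises the barrier by 0.1 kcal/mol in acetonitrile and leaves it unchanged to the tenth of a kcal/mol in toluene: both count as about the same as in the gas phase.

SMD raises the barrier by 0.4 kcal/mol in acetonitrile and raises it by 0.3 kcal/mol in toluene: both count as about the same as in the gas phase.

The conductor-like model and SMD lie within 0.5 kcal/mol of each other in the barrier, for each solvent.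

By charge is meant the IAO charge.

The labelled atoms are C6 with its aryl ring, N4, the methylene carbon C9, the hydrogen-bearing alkyne carbon C3 and the sulfur-bearing alkyne carbon C5; at them C6-C3 and C9-C5 form, and C3-C5 drops to a double bond.

The labelled atoms bear about as much charge, whatever its sign, at the transition state as at the reactant end of the path.

Take 100 steps computed alike whose labelled atoms bear about as much charge, signs aside, at the transition state: acetonitrile in the conductor-like model lowers the barrier in 54 of them, leaves it about the same in 33 and raises it in 13; this step is among the 33 with about the same barrier; in SMD acetonitrile leaves this step's barrier about the same.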